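Student: What can you tell me about this step, and what carries over to a further step of its kind?

Tutor: Let us begin with the groups at the reacting atoms, which the drawing gives: `C[S@:8](=[O:4])[CH2:3][CH2:2]C(=O)c1ccccc1>>C[S:8][OH:4].O=C(c1ccccc1)[CH:2]=[CH2:3]`. As drawn, from left to right, this step is a sulfoxide syn elimination. On the left stands one molecule, `C[S@:8](=[O:4])[CH2:3][CH2:2]C(=O)c1ccccc1`, and its sulfur S8 carries a methyl group, the oxygen O4 and the methylene carbon C3. S8 is a stereocentre, as the drawing marks it. C3 is bonded to a further methylene carbon, C2, and C2 carries a benzoyl group, a ketone carbonyl whose other substituent is a phenyl ring. One of the hydrogens on C2 is named H2. On the right stand two molecules. One, `C[S:8][OH:4]`, is a sulfenic acid, with S8 bonded to the methyl group and to O4. The other, `[CH2:3]=[CH:2]C(=O)c1ccccc1`, is phenyl vinyl ketone, with C3 as the terminal methylene carbon of the vinyl group. H2-O4 is the new bond, and H2-C2 and C3-S8 are gone. C2-C3 rises to a double bond. The sulfur-oxygen bond is drawn double in the reactant and single in the sulfenic acid.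

All energies are electronic energies in the gas phase; both levels are run on one set of geometries, from B3LYP-D3(BJ)/def2-SVP; reaction energies are differences between the separate, relaxed molecules of the two sides. From B3LYP-D3(BJ)/def2-SVP to B3LYP-D3(BJ)/def2-TZVP this step's reaction energy goes from 13.9 kcal/mol to 19.9 kcal/mol: a shift of +6.0 kcal/mol. In this class, with 87 steps counted, the median shift is +5.3 kcal/mol and eight of ten fall between +2.9 kcal/mol and +6.2 kcal/mol; this step, one of those counted, lies inside that span. For a further step of this class, add 5.3 kcal/mol to the value at B3LYP-D3(BJ)/def2-SVP, and the result estimates its reaction energy at B3LYP-D3(BJ)/def2-TZVP, usually to within 2.4 kcal/mol, as far as that span reaches from the median; what the margin covers is the shift's spread among the counted steps, not the error of either level. On this step: 13.9 kcal/mol plus 5.3 kcal/mol gives 19.2 kcal/mol; at B3LYP-D3(BJ)/def2-TZVP the calculation gives 19.9 kcal/mol, a gap of 0.7 kcal/mol, inside the margin.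

How often such an estimate holds was counted on some computed cases of the class; for further cases it may hold less often.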